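Let us put the two molecules on the board and read what sits where. On the left we draw `N#CC[N:1]=[N+:2]=[N-:8]`, and we follow its nitrogen chain as N1, N2, N8. N1 carries the substituent, a methylene with a cyano group on it. N2 in the middle has the formal plus charge, and N8 at the end has the formal minus charge and carries no group at all. Beside it we draw `Brc1ccc(C[C:7]#[CH:6])cc1`. Its triple bond joins C6 and C7. C6 bears only a hydrogen, and C7 bears a methylene that leads to a benzene ring carrying the bromine. Each partner has one end with a group on it and one bare end.

We can pair those ends in two ways, and the labelled scheme for one of them is `N#CC[N:1]=[N+:2]=[N-:8].Brc1ccc(C[C:7]#[CH:6])cc1>>N#CC[n:1]1[n:2][n:8][cH:6][c:7]1Cc1ccc(Br)cc1`. Two bonds form in each case, and the ring that closes takes in N1, N2, N8, C6 and C7. Along the substituted carbon at substituted nitrogen path, N1-C7 and N8-C6 form, giving `N#CC[n:1]1[n:2][n:8][cH:6][c:7]1Cc1ccc(Br)cc1`, and the two groups end up on neighbouring ring atoms. Along the substituted carbon at terminal nitrogen path, N1-C6 and N8-C7 form, giving `N#CC[n:1]1[cH:6][c:7](Cc2ccc(Br)cc2)[n:8][n:2]1`, with the bare ring carbon C6 bonded to N1 and the benzylic group on C7, bonded to N8. The nitrogen chain stays in one piece on both paths, and C6 stays bonded to C7.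

What would one expect from these structures alone? The forecaster thought that neither partner would carry a strong bias. It reasoned that the electronic preference between the two pairings would be small. It expected that the distinction would come mainly from how the groups meet in the two transition states. On the path that joins N1 to C7, the forecaster pictured the cyanomethyl group and the benzylic group pushed toward one another across the forming bond. The other pairing should keep those two groups apart across the ring. The forecaster expected that the substituted carbon at terminal nitrogen path would have the lower barrier. It judged that the gap between the two barriers would be small.

For the energies we now need, here the level is ωB97M-V/def2-TZVP//B3LYP-D3(BJ)/def2-SVP in the gas phase, energies are told in electronic energy and a barrier is measured from the separated molecules, save where something else is named. The blind forecast that the substituted carbon at terminal nitrogen path would have the lower barrier does not hold: the barrier in electronic energy above the separated molecules at ωB97M-V/def2-TZVP//B3LYP-D3(BJ)/def2-SVP in the gas phase on the substituted carbon at terminal nitrogen path, 19.5 kcal/mol, is higher than that on the substituted carbon at substituted nitrogen path, 15.8 kcal/mol. On the size of the gap, the blind forecast of 1.5 kcal/mol for the gap by which the substituted carbon at terminal nitrogen path would lie below the other, both barriers taken in electronic energy above the separated molecules at ωB97M-V/def2-TZVP//B3LYP-D3(BJ)/def2-SVP in the gas phase, came out 5.2 kcal/mol too large.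

Put as a single figure, the barrier in electronic energy above the separated molecules at ωB97M-V/def2-TZVP//B3LYP-D3(BJ)/def2-SVP in the gas phase of the substituted carbon at terminal nitrogen path lies 3.7 kcal/mol above that of the substituted carbon at substituted nitrogen path. The substituted carbon at substituted nitrogen path is favoured over the substituted carbon at terminal nitrogen path, of the paths computed.

Let us now walk each path up to its transition state and ask how far the new bonds have come. Bond orders are Wiberg bond orders in the IAO basis, at B3LYP-D3(BJ)/def2-SVP. The transition state is early in both paths.

We take the substituted carbon at substituted nitrogen path and look at its two new bonds in turn: N1-C7 stands at 20% of its change in bond order at the transition state of the substituted carbon at substituted nitrogen path, and N8-C6 stands at 26% of its change in bond order. On average the two forming bonds stand at 23% of their change in bond order.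

Now we turn to the substituted carbon at terminal nitrogen path, with its own pair of new bonds: N1-C6 stands at 21% of its change in bond order at the transition state of the substituted carbon at terminal nitrogen path, and N8-C7 stands at 22% of its change in bond order. At the transition state of the substituted carbon at terminal nitrogen path, N8-C7 and N1-C6 are about equally far along. On average the two forming bonds stand at 22% of their change in bond order at the transition state of the substituted carbon at terminal nitrogen path.

Setting the two saddle points side by side on the board, the mean share of their change in bond order that the two forming bonds have made at the transition state of the substituted carbon at substituted nitrogen path, 23%, and that at the transition state of the substituted carbon at terminal nitrogen path, 22%, are about the same. On the measure of synchronicity, the synchronicity at the transition state of the substituted carbon at substituted nitrogen path, 0.87, is smaller than that at the transition state of the substituted carbon at terminal nitrogen path, 0.98.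

Turning to the two products we drew at the start, the reaction energy in electronic energy between the separate, relaxed molecules of the two sides at ωB97M-V/def2-TZVP//B3LYP-D3(BJ)/def2-SVP in the gas phase on the substituted carbon at substituted nitrogen path, -77.1 kcal/mol, is lower than that on the substituted carbon at terminal nitrogen path, -74.2 kcal/mol.

For a second reading of the same two saddle points, the barrier in electronic energy above the separated molecules at B3LYP-D3(BJ)/def2-SVP in the gas phase on the substituted carbon at terminal nitrogen path, 13.4 kcal/mol, is higher than that on the substituted carbon at substituted nitrogen path, 9.0 kcal/mol.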